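`CC(C)[C@H:9](C(F)F)[C:1](=O)[CH:2]=[N+:8]=[N-:6]`

The bonds that have to be made and broken lie among C9, C1, C2 and N8 in the reaction as drawn: `CC(C)[C@H:9](C(F)F)[C:1](=O)[CH:2]=[N+:8]=[N-:6]>>CC(C)[C@H:9](C(F)F)[CH:2]=[C:1]=O.[N:8]#[N:6]`. The step drawn here, read from left to right, is a Wolff rearrangement. The reactant side holds a single molecule, a diazo ketone. C1 is its carbonyl carbon, bonded to C9 on one hand and to C2 on the other. C2 carries one hydrogen and the diazo group, in which N8 bears the formal positive charge and the terminal N6 the formal negative charge. C9 is a stereocentre; beside its bond to C1 it carries one hydrogen, an isopropyl group and a difluoromethyl group. The product side holds two molecules: a ketene, in which C2 is doubly bonded to C1 and C1 doubly bonded to its oxygen, and dinitrogen, made up of N8 and N6. One bond is new, C9-C2, and it forms between the stereocentre and the former diazo carbon. Two bonds are gone: C9-C1, which joined the stereocentre to the carbonyl carbon, and C2-N8, which held the diazo group on the carbon chain. C1-C2, drawn single in the reactant, rises to a double bond. N8-N6, drawn double in the reactant, is drawn triple in dinitrogen. Neither formal charge remains on the product side. At the stereocentre, C2 stands where C1 stood, with the same sense of chirality as drawn. A reaction energy here is the product side's energy less the reactant side's, taken between the separate, relaxed molecules of the two sides; a single level serves throughout, B3LYP-D3(BJ)/def2-SVP in the gas phase, for geometries and harmonic frequencies too; the class is one in which one molecule becomes two. The correction of this step is -3.0 kcal/mol: its reaction energy is -21.6 kcal/mol in electronic energy and -24.6 kcal/mol with zero-point energy. Zero-point energy is what vibrations hold even at absolute zero; one molecule ends as two, so some vibrations have turned into free motion, and the product side holds less zero-point energy. Class aside, over 8,144 computed steps in which one molecule becomes two, none larger than 24 non-hydrogen atoms, the middle one of the corrections is -3.8 kcal/mol; four in five stay between -5.0 kcal/mol and -2.4 kcal/mol; where no class is known, take 3.8 kcal/mol off the electronic reaction energy and keep a margin of 1.4 kcal/mol. For the 110 steps counted in this class alone the correction has a median of -2.9 kcal/mol and spans -3.0 kcal/mol to -2.7 kcal/mol in four cases of five; this step's own correction lies at the lower end of that range. The reaction energy with zero-point energy of a further step of this class is estimated by its electronic reaction energy less 2.9 kcal/mol, the margin being 0.2 kcal/mol, as far as that range reaches from the median; the two margins come from how far the corrections scatter; the error of the level itself is in neither. On this step the coarser rule gives -25.4 kcal/mol against -24.6 kcal/mol computed: 0.8 kcal/mol apart, inside the coarser rule's margin of 1.4 kcal/mol. Worked with the class's median, -21.6 kcal/mol less 2.9 kcal/mol comes to -24.5 kcal/mol, 0.1 kcal/mol from the computed -24.6 kcal/mol, inside the class's margin of 0.2 kcal/mol; on this step the class's rule is the closer of the two. This step's electronic reaction energy is better taken from ωB97M-V/def2-TZVP, which on the same geometries gives -33.1 kcal/mol.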